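The forecaster had before it only the two drawn structures, the list of bonds that change, the level and the medium; it had no energy, no length and no bond order from the calculation. The reaction is `[H]/N=N/C(N)[C-:1]=[NH2+:4].[H][H]>>[H]/N=N/C(N)[CH2:1][NH2:4]`. As for the names used below, partner A is `[H]/N=N/C(N)[C-:1]=[NH2+:4]`, which bears C1 and N4, and partner B is `[H][H]`, which bears Ha and Hb. As drawn, C1 carries a formal negative charge and a double bond to N4, which carries the formal positive charge. In the product C1 holds two new hydrogen atoms. C1-Hb forms, C1-Ha forms and Hb-Ha breaks, and the three reacting atoms make up a three-membered ring at the saddle point.

The forecaster pictured C1 as a carbon with a filled lone pair and an empty orbital that is fed by the lone pair of N4. It reasoned that the hydrogen molecule would come in side-on toward that empty orbital, and that the lone pair of C1 would push density toward the hydrogen atom that lies farther away. The forecaster argued that the donation from N4 should blunt the appetite of C1 for electrons, so that the hydrogen molecule would have to be deformed further before electrons could move. It expected the barrier to stand above that of a carbon of this kind without such support. The forecaster judged that a lone donating nitrogen atom would give a stabilisation of middling strength, and it guessed its barrier on that footing. For the geometry the forecaster expected Hb-Ha to be stretched yet still a bond, and it expected C1-Hb to be long still. From a lengthened Hb-Ha beside two developing bonds to carbon, the forecaster concluded that the saddle point would lie midway along the path.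

The geometry comes before the energy. The calculation gives a saddle point with C1-Hb at 1.23 Å and C1-Ha at 1.90 Å and Hb-Ha at 1.04 Å at the transition state, and the hydrogen molecule starts with Hb-Ha at 0.77 Å at the reactant end of the path. The vibrational analysis gives a single imaginary frequency of 1050i cm-1, and Hb-Ha makes up 60% of the stretching of the three forming and breaking bonds in the imaginary mode. How far each bond has changed needs a definition: by bond order is meant the Wiberg bond order in the IAO basis, by charge the IAO charge, at B3LYP-D3(BJ)/def2-SVP. On that scale the calculation gives a bond order of 0.62 for C1-Hb at the transition state and a bond order of 0.45 for C1-Ha, with a bond order of 0.33 for Hb-Ha. According to the calculation, on average the three forming and breaking bonds stand at 60% of their change in bond order. The charges at the two hydrogen atoms come out as a charge of 0.15 e on Hb and a charge of -0.20 e on Ha.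

The height of the saddle point is the next question, and it needs a convention: unless something else is named, an energy here is an electronic energy at ωB97M-V/def2-TZVP on geometries from B3LYP-D3(BJ)/def2-SVP in the gas phase, and a barrier is counted from the separated molecules. The calculation gives a barrier of 23.1 kcal/mol in electronic energy above the separated molecules at ωB97M-V/def2-TZVP//B3LYP-D3(BJ)/def2-SVP in the gas phase. The cost of reaching the saddle point can be divided between the two molecules, and by the calculation the 7.1 kcal/mol of electronic energy to distort partner A, the 19.4 kcal/mol of electronic energy to distort partner B and the electronic interaction energy of -10.8 kcal/mol between them add up to the barrier of 15.7 kcal/mol in electronic energy above the separated molecules at B3LYP-D3(BJ)/def2-SVP in the gas phase.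

The guesses are now taken one at a time. On the energy, the blind forecast of 18.0 kcal/mol for the barrier in electronic energy above the separated molecules at ωB97M-V/def2-TZVP//B3LYP-D3(BJ)/def2-SVP in the gas phase came out 5.1 kcal/mol too low. On the bond from carbon to the nearer hydrogen atom, the blind forecast of 1.50 Å for C1-Hb at the transition state came out 0.27 Å too long. On the bond within the hydrogen molecule, the forecast of 0.92 Å for Hb-Ha came out 0.12 Å too short, which counts as a hit. On the place of the saddle point along the path, the blind forecast that the transition state would be central holds: the saddle point is central.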